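How high is the barrier when a copper hydride meets the alkene of an allyl group carried on a ring nitrogen? This discussion takes up one case, and the drawing comes first.

`[CuH:3]<-1(<-[P](C)(C)C)(<-[CH:2](Cn2c(=O)n(c3c(c2=O)[nH]c(-c2ccccc2)n3)C)=[CH2:4]1)<-[P](C)(C)C>>[Cu:3](<-[P](C)(C)C)([CH2:4][CH2:2]Cn1c(=O)n(C)c2c([nH]c(n2)-c2ccccc2)c1=O)<-[P](C)(C)C`

The starting complex has copper as its centre, labelled Cu3. In the starting complex Cu3 bears two trimethylphosphine ligands. Two further partners complete its sphere: the hydride H3 and the alkene C2-C4, held side-on. C4 is the terminal methylene carbon of that alkene, and C2 is its inner carbon. C2 carries a methylene link to a ring nitrogen. That nitrogen belongs to a six-membered ring fused to a five-membered ring, and the fused system bears two carbonyl groups, a methyl group on a second nitrogen and a phenyl group on the five-membered ring. The labels all sit on the copper centre and the alkene.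

The change drawn is an insertion of an alkene into a copper-hydrogen bond that leaves copper on the end carbon. Read from start to end, the drawing gives this change of partners. As the drawing has it, C2-H3 forms, and Cu3-H3 and Cu3-C2 break. The final form is an alkyl copper complex that keeps both phosphine ligands.

The drawing leaves some matters open. Which way round does the alkene add, and did the calculation decide that? The direction of addition was fixed by the drawing and not found by the calculation, and the direction that puts Cu3 on C2 is not part of this account. Did any other part of the molecule get a trial? No other reactive group of the molecule was tried. Which spin state does the complex hold? All three points were calculated as singlets.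

A neural network potential named OrbMol v2 provided both geometries and energies; the potential was trained to reproduce ωB97M-V/def2-TZVPD, and a small network, taught at that level on copper hydride insertions that leave copper on the inner carbon and on like steps at other metals, but on none that leave copper on the end carbon, corrected both geometries and energies.

With these matters settled, the shape can be followed through the step. The copper centre's own contacts come first. Cu3-H3 is 1.60 Å at the start and 1.62 Å at the saddle. Cu3-C2 runs from 2.22 Å at the start to 2.13 Å at the transition state. The carbon framework and the incoming contact follow. At the start C2-C4 is 1.35 Å, at the saddle point 1.42 Å. At the transition state C2-H3 reads 1.64 Å. Bond lengths at the end are left out, as too few were checked.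

The energies need a stated reference. Gas-phase electronic energy is meant, measured from the starting minimum. The path from the complex passes through a saddle point 9.2 kcal/mol above the start. One starting conformer underlies the barrier. Counted from the start, the final form is 12.7 kcal/mol lower. One caveat closes the account. Electronic energies contain no zero-point energy, and a hydrogen moves in this step.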